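`COc1ccc([C@H:9]([CH:1]=[CH2:7])[S:4][C:2]#[N:6])cc1`

We start with what is drawn. C9 carries a hydrogen, the para-methoxyphenyl ring, the vinyl group C1-C7 and the sulfur S4. S4 in turn carries the cyano group, with C2 triple-bonded to N6. The whole change on the board is `COc1ccc([C@H:9]([CH:1]=[CH2:7])[S:4][C:2]#[N:6])cc1>>COc1ccc(/[CH:9]=[CH:1]/[CH2:7][N:6]=[C:2]=[S:4])cc1`. Going to the product, N6-C7 forms and S4-C9 breaks. C9-C1 rises to a double bond, C1-C7 drops to a single bond, C2-S4 rises to a double bond, and N6-C2 drops to a double bond. At the transition state the reacting atoms S4, C2, N6, C7, C1 and C9 form a ring of six atoms.

What should such a shift cost? One would expect no charges to separate, and the cost of stretching S4-C9 should then govern the barrier. The forecaster reasoned that this benzylic bond should be weak. The forecaster expected the aryl ring to delocalize partial radical or cationic character at C9, and that should ease the climb. For the other end of the path, the forecaster expected the C9-C1 double bond to gain from conjugation with the ring. It reasoned that two cumulated double bonds should be more stable than the triple bond and the weak sulfur-carbon single bond. Both effects were expected to push the reaction downhill.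

Let us fix our terms: the level is ωB97M-V/def2-TZVP//B3LYP-D3(BJ)/def2-SVP in the gas phase and the energies are given in electronic energy, unless something else is named; a barrier is counted from the reactant at its lowest located minimum. For the saddle point, the calculation gives a barrier of 21.9 kcal/mol in electronic energy above the reactant at its lowest located minimum at ωB97M-V/def2-TZVP//B3LYP-D3(BJ)/def2-SVP in the gas phase. The blind forecast of 23.0 kcal/mol for the barrier in electronic energy above the reactant at its lowest located minimum at ωB97M-V/def2-TZVP//B3LYP-D3(BJ)/def2-SVP in the gas phase came out 1.1 kcal/mol too high, which counts as a hit. On to the product, where the computed result is a reaction energy of -7.3 kcal/mol in electronic energy between the separate, relaxed molecules of the two sides at ωB97M-V/def2-TZVP//B3LYP-D3(BJ)/def2-SVP in the gas phase. The blind forecast of -18.0 kcal/mol for the reaction energy in electronic energy between the separate, relaxed molecules of the two sides at ωB97M-V/def2-TZVP//B3LYP-D3(BJ)/def2-SVP in the gas phase came out 10.7 kcal/mol too low.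

Now we go through the kinds of energy for the same saddle point. Zero-point energy is the vibrational energy that a molecule keeps even in its lowest vibrational state. With that term included, we write a barrier of 21.8 kcal/mol in electronic energy with zero-point energy above the reactant at its lowest located minimum at ωB97M-V/def2-TZVP//B3LYP-D3(BJ)/def2-SVP in the gas phase. Next on the board comes a barrier of 21.3 kcal/mol in enthalpy above the reactant at its lowest located minimum at ωB97M-V/def2-TZVP//B3LYP-D3(BJ)/def2-SVP in the gas phase. The harmonic treatment then gives a barrier of 22.7 kcal/mol in free energy (harmonic, 1 atm) above the reactant at its lowest located minimum at ωB97M-V/def2-TZVP//B3LYP-D3(BJ)/def2-SVP in the gas phase. Treating the low modes after Grimme, we arrive at a barrier of 22.3 kcal/mol in free energy (low modes after Grimme, 1 atm) above the reactant at its lowest located minimum at ωB97M-V/def2-TZVP//B3LYP-D3(BJ)/def2-SVP in the gas phase. Now the standard state: the harmonic treatment gives a barrier of 22.7 kcal/mol in free energy (harmonic, 1 M) above the reactant at its lowest located minimum at ωB97M-V/def2-TZVP//B3LYP-D3(BJ)/def2-SVP in the gas phase. The Grimme treatment there gives a barrier of 22.3 kcal/mol in free energy (low modes after Grimme, 1 M) above the reactant at its lowest located minimum at ωB97M-V/def2-TZVP//B3LYP-D3(BJ)/def2-SVP in the gas phase.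

From which point do we count? The path has a minimum at its reactant end, and from there the calculation gives a barrier of 21.9 kcal/mol in electronic energy above the minimum at the reactant end of the path at ωB97M-V/def2-TZVP//B3LYP-D3(BJ)/def2-SVP in the gas phase.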